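When `CS(=O)(=O)N=[N+]=[N-]` meets `C#CCOCC`, which nitrogen of the azide ends up on which carbon of the triple bond?

The labels fix the atoms. In `CS(=O)(=O)[N:6]=[N+:2]=[N-:7]` the methylsulfonyl group stands on N6, N2 is the middle nitrogen and N7 is the terminal one. In `CCOC[C:3]#[CH:8]` C3 carries the ethoxymethyl group and C8 carries a hydrogen. Both ends of the azide have to find a carbon, and each carbon can take either end. Two bonds form on either route, and that makes two ways to pair the atoms.

What are the two pairings? The substituted carbon at substituted nitrogen path is `CS(=O)(=O)[N:6]=[N+:2]=[N-:7].CCOC[C:3]#[CH:8]>>CCOC[c:3]1[n:6](S(C)(=O)=O)[n:2][n:7][cH:8]1`. Here N6-C3 forms and N7-C8 forms. In its product, `CCOCc1cnnn1S(C)(=O)=O`, the methylsulfonyl group and the ethoxymethyl group stand on adjacent ring atoms. The substituted carbon at terminal nitrogen path is `CS(=O)(=O)[N:6]=[N+:2]=[N-:7].CCOC[C:3]#[CH:8]>>CCOC[c:3]1[n:7][n:2][n:6](S(C)(=O)=O)[cH:8]1`. Here N6-C8 forms and N7-C3 forms. In its product, `CCOCc1cn(S(C)(=O)=O)nn1`, the ring carbon with the hydrogen stands between the two atoms that carry these groups. Both products contain a five-membered ring. Three questions are open. How far have the new bonds come at each transition state? How high is each barrier? Does anything separate the two paths?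

To follow the new bonds, note that the bond orders are of Wiberg's kind, in the IAO basis, at B3LYP-D3(BJ)/def2-SVP. What does the substituted carbon at substituted nitrogen path look like at its transition state? The optimised structure has N6-C3 at 2.20 Å and N7-C8 at 2.13 Å at the transition state of the substituted carbon at substituted nitrogen path. As for progress, N6-C3 has covered 21% of the way to its product bond order, and N7-C8 has covered 25% of the way to its product bond order.

The same question goes to the substituted carbon at terminal nitrogen path, with its own pair of atoms. Its optimised structure shows N6-C8 at 2.18 Å and N7-C3 at 2.19 Å at the transition state of the substituted carbon at terminal nitrogen path. On progress, N6-C8 has covered 22% of the way to its product bond order, and N7-C3 has covered 22% of the way to its product bond order.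

How high are the two barriers? From here on, what follows is electronic energy at ωB97M-V/def2-TZVP on geometries from B3LYP-D3(BJ)/def2-SVP in the gas phase, with each barrier counted from the separated molecules, wherever nothing else is named. For these two structures, the barrier in electronic energy above the separated molecules at ωB97M-V/def2-TZVP//B3LYP-D3(BJ)/def2-SVP in the gas phase on the substituted carbon at terminal nitrogen path, 18.4 kcal/mol, and that on the substituted carbon at substituted nitrogen path, 18.8 kcal/mol, are about the same.

How wide is the gap between them? The barrier in electronic energy above the separated molecules at ωB97M-V/def2-TZVP//B3LYP-D3(BJ)/def2-SVP in the gas phase of the substituted carbon at substituted nitrogen path and that of the substituted carbon at terminal nitrogen path lie 0.4 kcal/mol apart, which counts as about the same. The substituted carbon at terminal nitrogen path and the substituted carbon at substituted nitrogen path lie too close to name a winner.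

What do the two new bonds do within each transition state? N6-C8 at the transition state of the substituted carbon at terminal nitrogen path, 2.18 Å, and N7-C3, 2.19 Å, are about the same. On progress there, N7-C3 and N6-C8 are about equally far along at the transition state of the substituted carbon at terminal nitrogen path. The other structure has its own pair. N7-C8 at the transition state of the substituted carbon at substituted nitrogen path, 2.13 Å, is shorter than N6-C3, 2.20 Å.

Where on the path do the two transition states stand? The transition state is early in both paths.

What about the two products, measured against the starting molecules? The reaction energy in electronic energy between the separate, relaxed molecules of the two sides at ωB97M-V/def2-TZVP//B3LYP-D3(BJ)/def2-SVP in the gas phase on the substituted carbon at terminal nitrogen path, -67.5 kcal/mol, and that on the substituted carbon at substituted nitrogen path, -67.0 kcal/mol, are about the same.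

One pair of barriers remains, from the calculation behind the geometries. The barrier in electronic energy above the separated molecules at B3LYP-D3(BJ)/def2-SVP in the gas phase on the substituted carbon at substituted nitrogen path, 9.5 kcal/mol, is lower than that on the substituted carbon at terminal nitrogen path, 12.4 kcal/mol.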